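The forecaster thought at once of a hydrogen hopping to its ring neighbour. I retrace that thought before I look at any number.

I start with what is drawn. The reactant is `N#Cc1ncc[nH]1`, a five-membered ring with two nitrogens and a cyano group on the carbon between them. With labels it is `N#Cc1[nH]c[cH:6][n:5]1`. H6 sits on the ring carbon C6. N5 is the ring nitrogen next to C6, and it bears no hydrogen. In the product `[N-]=C=C1NC=[C+:6][NH:5]1` the former H6 stands on N5. C6-H6 breaks. N5-H6 forms. Both ring nitrogens then bear a hydrogen. C6 is drawn with a positive charge and the outer nitrogen of the cyano group with a negative one. The three reacting atoms, C6, H6 and N5, make a ring of three at the transition state.

Now the forecaster's reasoning. The forecaster pictured H6 bridging C6 and N5 at a sharp angle. It reasoned that the bond from a ring carbon to hydrogen should be strong. It expected poor overlap of the hydrogen orbital with both partners at once. It also expected the ring to give up stabilisation on the way to the product. The forecaster thought that the cyano group might help somewhat by taking up charge from the ring nitrogens. From all this it guessed a costly shift and named a barrier. The forecaster judged that the product should lie above the reactant, and it inferred that the saddle point would be late. It expected C6-H6 to be stretched beyond its normal length. It expected N5-H6 to be close to complete.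

I turn to the calculation, geometry first. I take C6-H6 at its start, where the calculation gives a C6-H6 distance of 1.09 Å at the reactant end of the path. I take N5-H6 at its finish, where it gives an N5-H6 distance of 1.02 Å at the product end of the path. Between these ends lies the saddle point, and there the calculation gives lengths of 1.18 Å for N5-H6 and 1.38 Å for C6-H6 at the transition state.

How far has each bond changed there? I need a convention: by bond order is meant the Wiberg bond order in the IAO basis, by charge the IAO charge, at B3LYP-D3(BJ)/def2-SVP. The calculation gives a bond order of 0.49 for N5-H6 at the transition state and a bond order of 0.37 for C6-H6. In terms of progress, N5-H6 has made 55% of its change in bond order, and C6-H6 has made 61% of its change in bond order. On average, the two forming and breaking bonds have made 58% of their change in bond order on average. The calculation also gives a synchronicity of 0.95 at the transition state, and along the path the bonds change in one stage.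

What does the moving hydrogen carry? For H6 the calculation gives a charge of 0.16 e on H6 at the reactant end of the path and then a charge of 0.33 e on H6 at the transition state. For C6 it gives a charge of -0.07 e on C6 at the reactant end of the path and then a charge of -0.27 e on C6 at the transition state.

Now the energy. I fix the convention: unless something else is named, an energy here is an electronic energy at ωB97M-V/def2-TZVP on geometries from B3LYP-D3(BJ)/def2-SVP in the gas phase, and a barrier is counted from the minimum at the reactant end of the path. For the shift of H6 the calculation gives an 89.4 kcal/mol barrier in electronic energy above the minimum at the reactant end of the path at ωB97M-V/def2-TZVP//B3LYP-D3(BJ)/def2-SVP in the gas phase. Across the whole step it gives a reaction energy of 46.9 kcal/mol in electronic energy between the minima at the two ends of the path at ωB97M-V/def2-TZVP//B3LYP-D3(BJ)/def2-SVP in the gas phase.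

I go through the guesses one at a time. On the height of the climb: the blind forecast of 68.0 kcal/mol for the barrier in electronic energy above the minimum at the reactant end of the path at ωB97M-V/def2-TZVP//B3LYP-D3(BJ)/def2-SVP in the gas phase came out 21.4 kcal/mol too low. On where the saddle point sits: the blind forecast that the transition state would be late does not hold: the transition state is central. On the bond to nitrogen: the blind forecast of 1.28 Å for N5-H6 at the transition state came out 0.10 Å too long, which counts as a hit. On the bond to carbon: the forecast of 1.32 Å for C6-H6 came out 0.06 Å too short, which counts as a hit.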